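One bond has to form and one has to break in `CO[C:9](=O)[C@@:7]1(C)[CH:8]=[CH:4][C:3](c2ccc(Cl)cc2)=[CH:6]1>>CO[C:9](=O)[C@@H:8]1[C:7](C)=[CH:6][C:3](c2ccc(Cl)cc2)=[CH:4]1`: C9-C8 forms and C9-C7 breaks. C9 is the carbonyl carbon of the methyl ester. It starts on C7, the ring carbon that also carries the methyl group, and it ends on the neighbouring ring carbon C8, which keeps its hydrogen. The five-membered ring stays closed, and the chlorophenyl group stays on C3. The double bonds of the ring move: C7-C6 rises to a double bond, as does C4-C3, and C8-C4 drops to a single bond, as does C3-C6.

The step drawn here, read from left to right, is a [1,5]-sigmatropic shift of an acyl group around a cyclopentadiene ring.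

How high is the saddle point of this step? Which kind of energy is being counted, and from which zero? Energies are given in electronic energy at ωB97M-V/def2-TZVP//B3LYP-D3(BJ)/def2-SVP in the gas phase, unless something else is named, and a barrier is counted from the reactant at its lowest located minimum. The calculation finds a barrier of 30.8 kcal/mol in electronic energy above the reactant at its lowest located minimum at ωB97M-V/def2-TZVP//B3LYP-D3(BJ)/def2-SVP in the gas phase.

The first correction is the zero-point energy, and with it the step has a barrier of 29.3 kcal/mol in electronic energy with zero-point energy above the reactant at its lowest located minimum at ωB97M-V/def2-TZVP//B3LYP-D3(BJ)/def2-SVP in the gas phase. The enthalpy of activation is the difference in enthalpy between the saddle point and the reactant from which the count starts. For this step the enthalpy stands at a barrier of 29.2 kcal/mol in enthalpy above the reactant at its lowest located minimum at ωB97M-V/def2-TZVP//B3LYP-D3(BJ)/def2-SVP in the gas phase.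

The next kind is free energy. In the harmonic treatment the step has a barrier of 30.2 kcal/mol in free energy (harmonic, 1 atm) above the reactant at its lowest located minimum at ωB97M-V/def2-TZVP//B3LYP-D3(BJ)/def2-SVP in the gas phase. Going from electronic energy to free energy (harmonic, 1 atm) at B3LYP-D3(BJ)/def2-SVP in the gas phase moves the barrier, counted from the reactant at its lowest located minimum, by 0.6 kcal/mol, which counts as about the same. The treatment of the low modes after Grimme gives a barrier of 29.7 kcal/mol in free energy (low modes after Grimme, 1 atm) above the reactant at its lowest located minimum at ωB97M-V/def2-TZVP//B3LYP-D3(BJ)/def2-SVP in the gas phase. Then comes the standard state. The harmonic treatment at the other standard state gives a barrier of 30.2 kcal/mol in free energy (harmonic, 1 M) above the reactant at its lowest located minimum at ωB97M-V/def2-TZVP//B3LYP-D3(BJ)/def2-SVP in the gas phase. The treatment after Grimme at that state gives a barrier of 29.7 kcal/mol in free energy (low modes after Grimme, 1 M) above the reactant at its lowest located minimum at ωB97M-V/def2-TZVP//B3LYP-D3(BJ)/def2-SVP in the gas phase.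

Where does the count start? One molecule reacts here, and every barrier so far starts at the reactant at its lowest located minimum. The minimum at the reactant end of the path is a starting point of its own, and from it the calculation counts a barrier of 30.7 kcal/mol in electronic energy above the minimum at the reactant end of the path at ωB97M-V/def2-TZVP//B3LYP-D3(BJ)/def2-SVP in the gas phase.

Where does the step lead? The product carries the ester group on C8 and the methyl group on C7, now a member of a ring double bond. The step has a -3.7 kcal/mol reaction energy in electronic energy between the minima at the two ends of the path at B3LYP-D3(BJ)/def2-SVP in the gas phase. The step ends with a -2.8 kcal/mol reaction energy in electronic energy between the minima at the two ends of the path at ωB97M-V/def2-TZVP//B3LYP-D3(BJ)/def2-SVP in the gas phase.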